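In the step `CC(=O)c1ccc([C:1]#[CH:3])cc1.C[S:5][OH:4]>>CC(=O)c1ccc(/[CH:1]=[CH:3]/[S@@:5](C)=[O:4])cc1`, the bonds C1-H4 and C3-S5 form and the bond O4-H4 breaks. C1-C3 is drawn as a triple bond on the left and as a double bond on the right, and O4-S5 as a single bond on the left and as a double bond on the right. As drawn, from left to right, this step is a syn addition of a sulfenic acid to an alkyne over five centres, giving the vinyl sulfoxide. Partner A is `[CH:3]#[C:1]c1ccc(C(C)=O)cc1`, which bears C1 and C3, and partner B is `C[S:5][OH:4]`, which bears O4, S5 and H4. C1 carries the benzene ring, whose para position bears the acetyl group, and C3 is the terminal alkyne carbon with its own hydrogen. S5 carries a methyl group and O4, and O4 carries H4, so H4 moves from O4 to C1 while S5 attaches to C3 and keeps O4. In the product, C1 and C3 each carry one hydrogen, and S5 carries the methyl group, O4 and C3.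

How far has each of these three bonds come at the transition state, and do the two bonds at H4 change together? Where between reactant and product does the transition state lie? Which partner gives electrons, and what does it cost to bend each partner into shape?

The optimised saddle point has 1.49 Å for C1-H4 and 2.33 Å for C3-S5 and 1.14 Å for O4-H4 at the transition state. For comparison, the path also contains O4-H4 measuring 0.97 Å at the reactant end of the path, C1-H4 measuring 1.10 Å at the product end of the path and C3-S5 measuring 1.81 Å. To gauge progress, the charges are IAO charges and the bond orders are of Wiberg's kind, in the IAO basis, at B3LYP-D3(BJ)/def2-SVP. C1-H4 has made 34% of its change in bond order at the transition state, O4-H4 has made 35% of its change in bond order and C3-S5 has made 47% of its change in bond order. At H4, O4-H4 and C1-H4 are about equally far along at the transition state, and along the path O4-H4 and C1-H4 change together. Between reactant and product, the saddle point is early, and the path runs in one stage.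

What motion crosses the saddle point? It has a single imaginary frequency of 675i cm-1. Of the stretching of the three forming and breaking bonds in the imaginary mode, C1-H4 makes up 59%, of the stretching of the three forming and breaking bonds in the imaginary mode, O4-H4 makes up 38% and of the stretching of the three forming and breaking bonds in the imaginary mode, C3-S5 makes up 2%.

On the electron question, partner B has given up 0.20 e of charge at the transition state, and partner A has taken up 0.20 e of charge at the transition state. Of the two frontier pairings, the gap from the HOMO of partner B to the LUMO of partner A at B3LYP-D3(BJ)/def2-SVP, 4.0 eV, is smaller than the gap from the HOMO of partner A to the LUMO of partner B at B3LYP-D3(BJ)/def2-SVP, 6.8 eV. The atom S5 holds a charge of 0.33 e on S5 at the reactant end of the path and then a charge of 0.64 e on S5 at the transition state. The atom C1 holds a charge of -0.02 e on C1 at the reactant end of the path and then a charge of -0.18 e on C1 at the transition state.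

How high is the climb, and how is it shared between bending and bonding? The level is ωB97M-V/def2-TZVP//B3LYP-D3(BJ)/def2-SVP in the gas phase, the energies are given in free energy (low modes after Grimme, 1 M) and a barrier is counted from the separated molecules, unless something else is named. The step faces a barrier that comes to 24.3 kcal/mol in free energy (low modes after Grimme, 1 M) above the separated molecules at ωB97M-V/def2-TZVP//B3LYP-D3(BJ)/def2-SVP in the gas phase. For the cost of bending each partner, the 19.3 kcal/mol of electronic energy to distort partner A, the 15.9 kcal/mol of electronic energy to distort partner B and the electronic interaction energy of -26.0 kcal/mol between them add up to the barrier of 9.2 kcal/mol in electronic energy above the separated molecules at B3LYP-D3(BJ)/def2-SVP in the gas phase. The electronic distortion energy of partner A at B3LYP-D3(BJ)/def2-SVP in the gas phase, 19.3 kcal/mol, is larger than that of partner B, 15.9 kcal/mol.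

Where does the step end? The step ends with a -17.3 kcal/mol reaction energy in free energy (low modes after Grimme, 1 M) between the separate, relaxed molecules of the two sides at ωB97M-V/def2-TZVP//B3LYP-D3(BJ)/def2-SVP in the gas phase.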